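`c1[c:7]([OH:10])[c:9](-[c:8]2[c:4]([Cl:6])ccc[cH:1]2)[cH:5]c(c1)Oc1c(cc(NC(C(O)=O)=O)cc1C)C`

Look at the groups beside the moving bond, C9-C8, in this drawing: `c1[c:7]([OH:10])[c:9](-[c:8]2[c:4]([Cl:6])ccc[cH:1]2)[cH:5]c(c1)Oc1c(cc(NC(C(O)=O)=O)cc1C)C`. Around C9-C8, C5 bears a hydrogen, C7 bears a hydroxy group, C1 bears a hydrogen and C4 bears a chlorine. A phenol ring carries C9, a chlorophenyl ring carries C8, and an aryl ether hangs from the phenol ring on its far side. The step is the passage of two joined aromatic rings through a common plane. Going through the plane brings C7 past C1 and C5 past C4. The source of the energies and structures is a neural network potential, OrbMol v2.

The forecaster, with only the drawing and the motion in hand, set aside the large aryl ether, which sat meta to the moving bond and was taken to do little beyond a faint buttressing of H5. For the starting form the forecaster pictured the rings well twisted, as in other biaryls with a single substituent on each side of the bond, with the chlorine setting most of that twist and the hydroxyl hydrogen leaning toward the other ring for a weak attraction. This passage looked like the easier of the flat routes, the forecaster reasoned, since each substituent met only a hydrogen and the hydroxyl and chlorine never faced each other. The chlorine against H5 was judged the main cost, and the oxygen against H1 a milder one, as the hydroxyl hydrogen could swing away toward its neighbouring ring carbon. Splaying bond angles and a stretching central bond were counted as some relief. Little gain was credited to conjugation in the flat form, and the weak attraction of the starting form was booked as lost. Those contributions were then added up into a single barrier.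

Now turn to the calculation. How far do the rings turn? The twist about C9-C8 goes from about 60° through 0° at the top to about 60°. The forecast of 60° for the twist at the start met the computed value. The torsion angle C7-C9-C8-C4 is 180° at the top. What comes together at the top? Where C7 passes C1, O10···H1 closes to 1.92 Å at the top. On the edge where C5 faces C4, the closest contact at the top is H5···Cl6 at 2.17 Å. And the frame around the bond? At the top the angle C7-C9-C8 comes to 125°; it is 121° at the outset and 121° at the finish. C9-C8 runs from 1.49 Å at the outset to 1.51 Å at the top and to 1.49 Å at the finish. The zero is the first minimum, in gas-phase electronic energy, except where stated. You pay a climb of 11.8 kcal/mol in electronic energy to the saddle point, and you meet a barrier of 12.7 kcal/mol in free energy at 298 K, low modes after Grimme. A single initial conformer underlies the barrier. For the barrier in electronic energy the guess came to 10.5 kcal/mol, 1.3 kcal/mol too low. The potential aims to copy ωB97M-V in def2-TZVPD. Where does the path finish? The end lies at 0.1 kcal/mol in electronic energy against the start, which counts as level, and in free energy at 298 K the end lies at 0.2 kcal/mol against the start. A second flat form, C7 beside C4, was left out.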